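Before any energy, what does the drawing itself tell? The nitrone `CC(=O)/[CH:8]=[N+:1](/C)[O-:5]` has an acetyl group on its carbon end C8 and a methyl group on N1, and O5 carries the formal negative charge. The alkyne `C[C:3]#[CH:9]` has a methyl group on C3 and a hydrogen on C9. C8 and O5 are the two ends that must find a partner, and C3 and C9 are the two atoms on offer.

Which end goes to which? Two pairings exist, and each has its own name. On the path called substituted carbon at carbon, `CC(=O)/[CH:8]=[N+:1](/C)[O-:5].C[C:3]#[CH:9]>>CC(=O)[C@@H:8]1[N:1](C)[O:5][CH:9]=[C:3]1C`, C8-C3 forms and O5-C9 forms. On the path called substituted carbon at oxygen, `CC(=O)/[CH:8]=[N+:1](/C)[O-:5].C[C:3]#[CH:9]>>CC(=O)[C@H:8]1[N:1](C)[O:5][C:3](C)=[CH:9]1`, C8-C9 forms and O5-C3 forms. Both products are five-membered rings with N1 bonded to O5 and a double bond between C3 and C9. What differs is the neighbour of the methyl-bearing C3: C8 in the one product, O5 in the other.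

What could one say from these structures alone? The forecaster reasoned that the acetyl group on C8 would pull electron density out of the dipole and make C8 the electrophilic end. It thought that O5 would stay the nucleophilic end. It reasoned that the methyl group would polarize the triple bond and make C9 the more nucleophilic alkyne carbon. Matching ends should then pair C8 with C9 and O5 with C3. The forecaster argued that the methyl-bearing carbon would find more room beside O5 than beside C8. The forecaster expected that the substituted carbon at oxygen path would have the lower barrier. The forecaster judged that the penalty on the rival path would be moderate, since a methyl group should polarize the alkyne only weakly.

Barriers are counted from the separated molecules; unless something else is named they are given in electronic energy, in the gas phase, at ωB97M-V/def2-TZVP//B3LYP-D3(BJ)/def2-SVP. The order of the two paths: the blind forecast that the substituted carbon at oxygen path would have the lower barrier holds: the barrier in electronic energy above the separated molecules at ωB97M-V/def2-TZVP//B3LYP-D3(BJ)/def2-SVP in the gas phase on the substituted carbon at oxygen path, 11.9 kcal/mol, is lower than that on the substituted carbon at carbon path, 13.6 kcal/mol. The blind forecast of 2.5 kcal/mol for the gap by which the substituted carbon at oxygen path would lie below the other, both barriers taken in electronic energy above the separated molecules at ωB97M-V/def2-TZVP//B3LYP-D3(BJ)/def2-SVP in the gas phase, came out 0.8 kcal/mol too large, which counts as a hit.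

Two barriers still leave open what the molecules look like at the top. How long are the forming bonds there? The reacting atoms form a ring of five atoms in both transition states, and in both the acetyl group's carbonyl is s-trans to the reacting C8-N1 double bond. The optimised saddle point has C8-C3 at 2.24 Å and O5-C9 at 2.02 Å at the transition state of the substituted carbon at carbon path. Its rival has C8-C9 at 2.16 Å and O5-C3 at 2.12 Å at the transition state of the substituted carbon at oxygen path.

With the geometries in hand, what is the gap itself? The barrier in electronic energy above the separated molecules at ωB97M-V/def2-TZVP//B3LYP-D3(BJ)/def2-SVP in the gas phase of the substituted carbon at oxygen path lies 1.7 kcal/mol below that of the substituted carbon at carbon path. The substituted carbon at oxygen path is favoured over the substituted carbon at carbon path, of the paths computed.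

Can anything at the saddle points be set beside that gap? The lengths alone give no measure of progress, and a measure has to be named before it is used. By bond order is meant the Wiberg bond order in the IAO basis, at B3LYP-D3(BJ)/def2-SVP. How far have the forming bonds come? The mean share of their change in bond order that the two forming bonds have made at the transition state of the substituted carbon at carbon path, 33%, and that at the transition state of the substituted carbon at oxygen path, 32%, are about the same. Where on the path does that place the saddle points? The transition state is early in both paths.

Do the two forming bonds keep pace with each other? On that balance, the synchronicity at the transition state of the substituted carbon at carbon path, 0.97, is larger than that at the transition state of the substituted carbon at oxygen path, 0.91. A closer look at the one path gives this: at the transition state of the substituted carbon at carbon path, O5-C9 and C8-C3 are about equally far along.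

Do the two products differ as well, once the rings are closed? The reaction energy in electronic energy between the separate, relaxed molecules of the two sides at ωB97M-V/def2-TZVP//B3LYP-D3(BJ)/def2-SVP in the gas phase on the substituted carbon at carbon path, -48.2 kcal/mol, is higher than that on the substituted carbon at oxygen path, -51.2 kcal/mol.

The sceptic's last question goes to the method behind the geometries: what do the barriers come to there? The barrier in electronic energy above the separated molecules at B3LYP-D3(BJ)/def2-SVP in the gas phase on the substituted carbon at carbon path, 9.5 kcal/mol, and that on the substituted carbon at oxygen path, 8.6 kcal/mol, are about the same.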